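The forecaster reasoned that the ether chain, the piperidine ring and the pyridazine ring should have almost no effect on this step, and that only the benzoxazole ring on sulfur should matter.

The step as drawn is `Cc1ccc(N2CCC(CCOc3ccc4oc([S@@:8]([CH2:1][CH:5]=[CH2:9])=[O:7])nc4c3)CC2)nn1>>C1CN(CCC1CCOc1cc2c(cc1)oc([S:8][O:7][CH2:9][CH:5]=[CH2:1])n2)c1ccc(C)nn1`. In kind, the step is a [2,3]-sigmatropic shift of an allyl sulfoxide. In the reactant S8 carries O7, the allyl carbon C1 and the benzoxazole ring, and the allyl group ends in the double bond C9-C5. In the product S8 carries O7 and the ring, and O7 carries C9. So C9-O7 forms and C1-S8 breaks, while S8-O7 drops to a single bond, C5-C1 rises to a double bond and C9-C5 becomes single.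

How high should the barrier be? The forecaster reasoned that the benzoxazole ring would withdraw density from sulfur and weaken C1-S8. It thought that this would lower the barrier slightly against a simple aryl sulfoxide. It reasoned that the same pull should make O7 a little less nucleophilic and offset part of that gain. The forecaster concluded that this ring in the gas phase should leave the barrier slightly under that of the simple sulfoxide.

How long should the two breaking and forming bonds be at the transition state? The forecaster expected C1-S8 to be stretched beyond its normal length, with the cleavage incomplete. It reasoned that this would suit a long bond to sulfur. The forecaster expected C9-O7 to stay longer than a finished bond. It judged that both partial bonds should be long.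

Now the calculation. Behind both energies and geometries stands the neural network potential OrbMol v2. Counting starts at the minimum at the start of the path, in gas-phase electronic energy.

What does the step cost? The calculation finds a barrier of 21.9 kcal/mol, and the blind guess of 19.0 kcal/mol for the barrier ended up 2.9 kcal/mol too low. The step as drawn carries a reaction energy of -4.7 kcal/mol, between the two end minima. A single starting conformer underlies the barrier.

GFN2-xTB provided the bond orders, of Wiberg's kind. How far have the bonds changed at the transition state? The two drawn as forming and breaking stand at a bond order of 0.29 for C9-O7 at the saddle and a bond order of 0.39 for C1-S8. The sulfur-oxygen link and the two allyl links show a bond order of 1.65 for S8-O7, a bond order of 1.45 for C5-C1 and a bond order of 1.50 for C9-C5.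

And the lengths? For the bond that breaks, the calculation yields C1-S8 measuring 1.82 Å at the start of the path. Next comes C1-S8 at 2.38 Å in the transition structure, and the guess of 2.40 Å for C1-S8 came out 0.02 Å too long. For the bond that forms, the optimised structure has C9-O7 at 1.45 Å at the path's product end. Set beside it is C9-O7 at 2.07 Å at the transition state, and the guess of 2.10 Å for C9-O7 turned out 0.03 Å too long. The potential aims to copy ωB97M-V/def2-TZVPD. The energy of the saddle point was lowered by three tenths of a kcal/mol, a correction fitted to DFT on steps of this kind. The sign of the gas-phase reaction energy is no guide to solution, where an allylic sulfoxide is as a rule favoured over its sulfenate, though less so with an electron-poor ring on sulfur.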